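The substrate `C[C@H:5]1[C:2](=O)[CH:3]=[C:6]1c1ccc(C#N)cc1` is a four-membered ring carrying a ketone, a methyl group and a phenyl ring with a cyano group para to the point of attachment. By the labels, C2 is the carbonyl carbon, C5 bears the methyl group and one hydrogen, C3 bears one hydrogen, and C6 bears the aryl group. C3 and C6 share the ring double bond. The step as drawn is `C[C@H:5]1[C:2](=O)[CH:3]=[C:6]1c1ccc(C#N)cc1>>C/[CH:5]=[C:6](\c1ccc(C#N)cc1)[CH:3]=[C:2]=O`.

The step drawn here, read from left to right, is an electrocyclic ring opening of a cyclobutenone to a vinylketene.

One bond breaks, C2-C5, which joins the carbonyl carbon to the methyl-bearing carbon. In the drawn product, C2-C3 rises to a double bond, C6-C5 rises to a double bond, and C3-C6 drops to a single bond. What can the structures alone leave open? How long is the breaking bond at the saddle point, does either of its carbons take up charge, and does the path pass through any intermediate?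

The ring bond begins with a C2-C5 distance of 1.57 Å at the reactant end of the path, and the saddle point, with a single imaginary frequency of 580i cm-1, has a C2-C5 distance of 2.09 Å at the transition state. Bond orders are Wiberg bond orders in the IAO basis and charges are IAO charges, at B3LYP-D3(BJ)/def2-SVP. How far has this bond gone? The optimised structure has C2-C5 with a bond order of 0.43 at the transition state, and C2-C5 stands at 56% of its change in bond order. Around it, the ring shows C2-C3 with a bond order of 1.35, C6-C5 with a bond order of 1.29 and C3-C6 with a bond order of 1.35.

Now the charges on the two carbons of the breaking bond. The carbonyl carbon has a charge of 0.37 e on C2 at the reactant end of the path and a charge of 0.39 e on C2 at the transition state. The methyl-bearing carbon has a charge of -0.15 e on C5 at the reactant end of the path and a charge of -0.20 e on C5 at the transition state.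

Where on the path does this structure lie? The saddle point is central, and the path has a single stage.

What follows is electronic energy at ωB97M-V/def2-TZVP on geometries from B3LYP-D3(BJ)/def2-SVP in the gas phase wherever nothing else is named, with each barrier counted from the minimum at the reactant end of the path. How high is the barrier? The calculation gives a 27.7 kcal/mol barrier above the minimum at the reactant end of the path, in electronic energy at ωB97M-V/def2-TZVP//B3LYP-D3(BJ)/def2-SVP in the gas phase. What does a change of medium do to that height? Going from the gas phase to the SMD (solvation model based on density) continuum model of acetonitrile at B3LYP-D3(BJ)/def2-SVP, in electronic energy, raises the barrier, counted from the reactant at its lowest located minimum, by 2.5 kcal/mol. Where does the step end, at the product `C/C=C(/C=C=O)c1ccc(C#N)cc1`? The computed profile closes with a 2.0 kcal/mol reaction energy between the minima at the two ends of the path, in electronic energy at ωB97M-V/def2-TZVP//B3LYP-D3(BJ)/def2-SVP in the gas phase.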